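Question: how high is the barrier of the ring closure `c1ccc([C:1]#[N+:6][CH2-:5])cc1.NC(=O)[CH:2]=[CH2:7]>>NC(=O)[C@@H:2]1[CH2:5][N:6]=[C:1](c2ccccc2)[CH2:7]1`, and what does that number depend on?

Read the structures as drawn. In `c1ccc([C:1]#[N+:6][CH2-:5])cc1` the carbon C1 bears a phenyl ring and is triply bonded to N6, which carries the formal positive charge; C5 is a methylene end with the formal negative charge. In `NC(=O)[CH:2]=[CH2:7]` the carbon C2 bears the amide group, and C7 is an unsubstituted methylene end. The bond C1-C7 forms and the bond C5-C2 forms, so a ring closes. The bond C7-C2 drops to a single bond, and the bond C1-N6 drops from a triple to a double bond. The product `NC(=O)[C@@H]1CN=C(c2ccccc2)C1` contains a five-membered ring with the phenyl group on the imine carbon. In the transition state the amide carbonyl group is s-cis to the reacting C7-C2 double bond.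

The forecaster reasoned that C5 would pair best with the methylene end of the alkene, which is probably mistaken, since a nitrile ylide like this one usually adds to that end through C1. From that premise it reasoned that joining C5 to the amide-bearing C2 should be the less obvious orientation by charge, so it expected a barrier that is not tiny. The forecaster argued that two sigma bonds replace two pi bonds and that a high-energy dipole is consumed, so the reaction energy should be strongly negative.

Now the convention: barriers are counted from the separated molecules; unless something else is named they are given in electronic energy, in the gas phase, at ωB97M-V/def2-TZVP//B3LYP-D3(BJ)/def2-SVP. For the saddle point the calculation finds a barrier in electronic energy above the separated molecules at ωB97M-V/def2-TZVP//B3LYP-D3(BJ)/def2-SVP in the gas phase that comes to -0.6 kcal/mol. On the height of this step, the blind forecast of 12.0 kcal/mol for the barrier in electronic energy above the separated molecules at ωB97M-V/def2-TZVP//B3LYP-D3(BJ)/def2-SVP in the gas phase lies 12.6 kcal/mol over the calculated value. The product side is reached with a -78.7 kcal/mol reaction energy in electronic energy between the separate, relaxed molecules of the two sides at ωB97M-V/def2-TZVP//B3LYP-D3(BJ)/def2-SVP in the gas phase. The blind forecast of -62.0 kcal/mol for the reaction energy in electronic energy between the separate, relaxed molecules of the two sides at ωB97M-V/def2-TZVP//B3LYP-D3(BJ)/def2-SVP in the gas phase lies 16.7 kcal/mol over the calculated value.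

The same saddle point carries other numbers once the kind of energy is changed. Zero-point energy is the vibrational energy that a molecule keeps even in its lowest vibrational state. With it included, going from electronic energy to electronic energy with zero-point energy at B3LYP-D3(BJ)/def2-SVP in the gas phase raises the barrier, counted from the separated molecules, by 1.2 kcal/mol. The next kind is enthalpy: going from electronic energy to enthalpy at B3LYP-D3(BJ)/def2-SVP in the gas phase moves the barrier, counted from the separated molecules, by 0.8 kcal/mol, which counts as about the same. Then comes free energy, where going from electronic energy to free energy (harmonic, 1 atm) at B3LYP-D3(BJ)/def2-SVP in the gas phase raises the barrier, counted from the separated molecules, by 13.4 kcal/mol. The result is a barrier in free energy (harmonic, 1 atm) above the separated molecules at ωB97M-V/def2-TZVP//B3LYP-D3(BJ)/def2-SVP in the gas phase that comes to 12.8 kcal/mol. Treating the low modes after Grimme leads to a barrier in free energy (low modes after Grimme, 1 atm) above the separated molecules at ωB97M-V/def2-TZVP//B3LYP-D3(BJ)/def2-SVP in the gas phase that comes to 13.9 kcal/mol. Changing the standard state as well leaves a barrier in free energy (low modes after Grimme, 1 M) above the separated molecules at ωB97M-V/def2-TZVP//B3LYP-D3(BJ)/def2-SVP in the gas phase that comes to 12.0 kcal/mol.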